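`CCC(=O)C[CH2:6][C:9](C)(C)[Se@@:2](C)=[O:5]>>CCC(=O)C[CH:6]=[C:9](C)C.C[Se:2][OH:5]`

`C[Se@:2](=[O:5])[C:9](C)(C)[CH2:6]Cc1ccco1>>C[Se:2][OH:5].C[C:9](C)=[CH:6]Cc1ccco1`

The two reactions drawn here belong to one class: read from left to right, each is a selenoxide syn elimination.

The propanoyl member and the 2-furyl member share one reacting core. Each starts from a selenoxide in which Se2 carries a methyl group and the doubly bonded oxygen O5 and is joined to C9, a carbon that also bears two methyl groups. C9 is joined to C6, a methylene carbon that holds H6 and a further methylene group. In the same step, H6-O5 forms, H6-C6 breaks and C9-Se2 breaks; C6-C9 rises to a double bond and Se2-O5 drops to a single bond. The two members differ in one group, which is bonded to that further methylene group. In the propanoyl member it is a propanoyl group, an ethyl group on a ketone carbonyl carbon; in the 2-furyl member it is a furan ring, five atoms with one oxygen, attached through the ring carbon next to that oxygen. This group stands on no reacting atom but on a neighbour of one: a single methylene carbon lies between it and C6. Each member gives two products. One is common to both, the selenenic acid in which Se2 carries the methyl group and O5, and O5 carries the former H6. The other is an alkene with C6 and C9 as its doubly bonded carbons, two methyl groups on C9, and on C6 the methylene group with the propanoyl group or the 2-furyl group.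

Either member's barrier starts from the reactant at its lowest located minimum; the kind of energy and the medium stay the same throughout: electronic energy, in the gas phase; the geometries come from B3LYP-D3(BJ)/def2-SVP for both levels; at 1.0 kcal/mol or less a gap counts as too close to call.

The propanoyl member's barrier stands at 18.6 kcal/mol and the 2-furyl member's at 18.0 kcal/mol at B3LYP-D3(BJ)/def2-SVP; with 0.6 kcal/mol between the two, the barriers are too close to call.

At B3LYP-D3(BJ)/def2-TZVP, the propanoyl member has a barrier of 18.5 kcal/mol and the 2-furyl member one of 19.6 kcal/mol, a gap of 1.1 kcal/mol with the propanoyl member as the lower.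

Between B3LYP-D3(BJ)/def2-SVP and B3LYP-D3(BJ)/def2-TZVP the two barriers move by -0.1 kcal/mol (the propanoyl member) and +1.6 kcal/mol (the 2-furyl member); the gap, the 2-furyl member's barrier less the propanoyl member's, goes from -0.6 kcal/mol to +1.1 kcal/mol: a move of 1.7 kcal/mol.

Over 62 counted pairs, made of 64 reactions of this class, by size, the median move is 2.5 kcal/mol for a barrier and 0.5 kcal/mol for a gap, and eight gaps of ten move by 1.0 kcal/mol or less; the order that is called at B3LYP-D3(BJ)/def2-SVP, in 48 pairs, stands at B3LYP-D3(BJ)/def2-TZVP in 43, is turned round in none and is too close to call in 5; this pair is among those counted.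

When a further pair of the class is taken up, the gap at B3LYP-D3(BJ)/def2-TZVP is usually found within 1.0 kcal/mol of the gap at B3LYP-D3(BJ)/def2-SVP; the barriers themselves move at least twice as far: 2.5 kcal/mol in the median against 0.5 kcal/mol; these numbers are on the change of level alone, not on how true either level is.

This pair's own move of the gap, 1.7 kcal/mol, lies beyond the 1.0 kcal/mol of eight in ten; at B3LYP-D3(BJ)/def2-SVP the two are too close to call; at B3LYP-D3(BJ)/def2-TZVP the propanoyl member has the lower barrier.

How often such an estimate holds was counted on some computed cases of the class; for further cases it may hold less often.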